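The forecaster's first thought was that the amine should hand two hydrogens to a plain alkene. The reactants are `C[NH:1][CH3:7]` and `CC(N)[CH:8]=[CH2:4]`, and the products are `C[N:1]=[CH2:7]` and `CC(N)[CH2:8][CH3:4]`. Read off the drawings, C7-H7 breaks and N1-H1 breaks on the amine. On the alkene, C4-H7 forms and C8-H1 forms. In the same comparison C7-N1 rises to a double bond, and C8-C4 drops to a single bond. The reacting atoms form a ring of six atoms at the transition state.

The forecaster reasoned that the climb should be a hard one, because two strong bonds to hydrogen would have to stretch. It reasoned that the alkene carries no group to help and that the amine should be a poor giver of hydrogen. The forecaster thought that like transfers between hydrocarbons would set the upper mark. It expected the nitrogen lone pair to ease the release of H7 from C7. The forecaster assumed that attraction between the two partners and the habits of the functional would pull the figure down further. For C4-H7 the forecaster pictured H7 going to the terminal carbon and expected it to sit roughly in the middle between C7 and C4. For N1-H1 it expected a clear stretch from the normal length in the amine. The forecaster judged that the transition state should be central, since it expected only a moderate release of energy and both hydrogens near the middle.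

The energies are electronic energies at B3LYP-D3/TZVP in the gas phase, each side as the set optimised it, each molecule on its own: the energies and the saddle point come from the RGD1 data set, which assigned the saddle point to this reaction with a trained classifier and reports no path followed from it at a DFT level. Ours are the bond orders (Wiberg, IAO basis) and the IAO charges, at B3LYP-D3(BJ)/def2-SVP on the set's geometries.

The geometry comes before the energies. For the hydrogen handed to the terminal carbon, the optimised saddle point has C4-H7 measuring 1.35 Å at the transition state, while its old partner shows C7-H7 measuring 1.40 Å. On this new bond to C4, the forecast of 1.40 Å for C4-H7 was 0.05 Å too long, which counts as a hit. The other hydrogen sits between nitrogen and C8, and the same structure has N1-H1 measuring 1.24 Å. The forecast of 1.30 Å for N1-H1 was 0.06 Å too long, which counts as a hit. Its new bond appears as C8-H1 measuring 1.41 Å.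

How far has each bond changed at the saddle point? For the two bonds that form, C4-H7 stands at 52% of its change in bond order, and C8-H1 stands at 41% of its change in bond order. For the two that break, C7-H7 stands at 53% of its change in bond order, and N1-H1 stands at 43% of its change in bond order. The two bonds of the frame that change their order show a C7-N1 bond order of 1.34 and a C8-C4 bond order of 1.33. Over the set, on average the four forming and breaking bonds stand at 47% of their change in bond order. The calculation also assigns a synchronicity of 0.93 at the transition state. As to where the saddle point stands between the two sides, the blind forecast that the transition state would be central holds: the transition state is central.

Now the energies. The two sides of the reaction differ by a -6.7 kcal/mol reaction energy. The way back has a reverse barrier of 46.8 kcal/mol above the separate products. In the forward direction the calculation finds a barrier of 40.2 kcal/mol above the separate reactants. Concerning that height, the blind forecast of 45.0 kcal/mol for the barrier was 4.8 kcal/mol too high.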